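Bonds to make and break in `O=[C:1]=[CH:9]Br.FC(F)(F)c1cccc([CH:2]=[O:7])c1>>O=[C:1]1[C@H:9](Br)[C@@H:2](c2cccc(C(F)(F)F)c2)[O:7]1`: C9-C2 and C1-O7 are the new ones. C9-C1 drops to a single bond, and C2-O7 drops to a single bond. The step drawn here, read from left to right, is a [2+2] cycloaddition of a ketene with a carbonyl compound to a beta-lactone.

On the left stands bromoketene, a chain of two carbons with an oxygen at one end. C1 is the central ketene carbon, double-bonded to C9 and to an oxygen that carries no label. C9 is the chain end and carries a bromine and a hydrogen. Its partner is an aromatic aldehyde, a benzene ring with a formyl group and a trifluoromethyl group meta to each other. C2 is the formyl carbon: it carries a hydrogen and the ring, and it is double-bonded to O7. O7 has no other neighbour.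

On the right stands one molecule, the beta-lactone. Its four-membered ring holds three carbons and one oxygen. C1 is the lactone carbonyl carbon, double-bonded to the unlabelled oxygen, with C9 and O7 as its ring neighbours. C9 carries the bromine and a hydrogen, with C1 and C2 as ring neighbours. C2 carries a hydrogen and the aryl ring, whose trifluoromethyl group stands meta to C2, with C9 and O7 as ring neighbours. O7 is the ring oxygen, with single bonds to C1 and C2. C9 and C2 are both stereocentres, and the drawing gives a defined configuration at each.

Reaction energies are differences between the separate, relaxed molecules of the two sides; the geometries come from B3LYP-D3(BJ)/def2-SVP and stay the same at both levels; all energies are electronic energies in the gas phase. This step's reaction energy is -31.6 kcal/mol at M06-2X/def2-TZVP and -33.3 kcal/mol at ωB97M-V/def2-TZVP, a shift of -1.7 kcal/mol. Over 383 counted steps of this class, shifts run from -2.2 kcal/mol to -1.2 kcal/mol in eight cases of ten, with a median of -1.7 kcal/mol; this step is among those counted and lies inside that span. With a further step of this class in hand, the class's rule gives its reaction energy at ωB97M-V/def2-TZVP as the one at M06-2X/def2-TZVP less 1.7 kcal/mol, give or take 0.5 kcal/mol, that span's farthest reach from its median; the margin tells how well the one level can stand in for the other in this class, not how accurate either is. On this step -31.6 kcal/mol less 1.7 kcal/mol gives -33.3 kcal/mol, which is the value computed at ωB97M-V/def2-TZVP to the tenth.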